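I start where the forecaster started. The forecaster thought of a pericyclic shift of an allyl aryl ether on seeing `[CH2:6]=[CH:2][CH2:8][O:9][c:5]1cc[cH:4][c:3](C2CC2)[cH:11]1` go to `C=CC[C@H]1C(=O)C=CC=C1C1CC1`. I keep that in mind and read the structures myself.

The atoms, one by one. O9 sits on ring carbon C5. O9 carries the methylene C8. C8 is joined to C2, and C2 is double-bonded to the terminal carbon C6. On the ring, C11 is the neighbour of C5. C11 is also the neighbour of C3. C3 bears the cyclopropyl group. C4 comes next to C3 on the other side.

Now the changes. C11-C6 forms. O9-C8 breaks. In the drawn product C5 is a carbonyl carbon and C11 is a saturated carbon carrying the allyl group. The allyl group has turned end for end: C6 is now attached to the ring and C8 is the free methylene end. I count the loop: O9, C8, C2, C6, C11, C5. Six atoms. The arrangement asked about is the boat.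

What did the forecaster make of this? The forecaster reasoned that both bond changes would happen inside one cyclic array with partial bonds at both ends. It reasoned that the breaking carbon-oxygen bond should stay shorter than the forming carbon-carbon bond, since oxygen was thought to keep its partner close. The new carbon-carbon contact was expected to be still long at the saddle point. The forecaster argued that the cyclopropyl group next to C11 would get in the way of the incoming C6 and should push the forming bond somewhat longer.

On the barrier, the forecaster reasoned that the cost of disrupting the ring's sextet would be the main term. It thought the boat arrangement would add a further penalty over a chair alternative. The forecaster judged that the cyclopropyl group would add a little more, and that its electronic effect should be small. The forecaster concluded that the barrier would be high but ordinary for this kind of shift.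

On position, the forecaster pictured both bond changes as partly advanced. It thought the ring would have given up part of its sextet character, so the saddle point should lie midway along the coordinate.

That is the whole expectation. Now I go through the calculation, item by item.

I take the forming bond as my entry point. The optimised saddle point has C11-C6 at 2.27 Å at the transition state. On this distance, the forecast of 2.25 Å for C11-C6 is 0.02 Å shorter than the calculated value and counts as a hit. For scale, the finished bond shows C11-C6 at 1.57 Å at the product end of the path.

Next the ether bond. It starts with O9-C8 at 1.42 Å at the reactant end of the path. The saddle-point geometry shows O9-C8 at 2.18 Å at the transition state. The forecast of 1.95 Å for O9-C8 is 0.23 Å shorter than the calculated value.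

Lengths are one measure. I want bond orders too. A word on definitions: charges are IAO charges and bond orders are Wiberg bond orders in the IAO basis, at B3LYP-D3(BJ)/def2-SVP. In the calculation, C11-C6 stands at 36% of its change in bond order at the transition state. For the other bond, O9-C8 stands at 72% of its change in bond order. I also note a synchronicity of 0.67 at the transition state. Then the mean: on average the two forming and breaking bonds stand at 54% of their change in bond order at the transition state. Where along the coordinate does that put the saddle point? The blind forecast that the transition state would be central holds: the transition state is central.

The rest of the loop I check quickly. The computed structure carries a bond order of 1.45 for C5-O9 at the transition state and a bond order of 1.18 for C11-C5. In the allyl part I find a bond order of 1.53 for C8-C2 and a bond order of 1.43 for C2-C6.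

Only the energy is left. The convention comes in here: unless something else is named, an energy here is an electronic energy with zero-point energy at M06-2X/def2-TZVP on geometries from B3LYP-D3(BJ)/def2-SVP in the gas phase, and a barrier is counted from the minimum at the reactant end of the path. The products lie at a reaction energy in electronic energy with zero-point energy between the minima at the two ends of the path at M06-2X/def2-TZVP//B3LYP-D3(BJ)/def2-SVP in the gas phase that comes to 11.6 kcal/mol. The climb to the saddle point comes out as a barrier of 43.5 kcal/mol in electronic energy with zero-point energy above the minimum at the reactant end of the path at M06-2X/def2-TZVP//B3LYP-D3(BJ)/def2-SVP in the gas phase. Concerning the height, the blind forecast of 36.0 kcal/mol for the barrier in electronic energy with zero-point energy above the minimum at the reactant end of the path at M06-2X/def2-TZVP//B3LYP-D3(BJ)/def2-SVP in the gas phase lies 7.5 kcal/mol under the calculated value.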